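Start with the groups on the reacting atoms, and read them off the reaction as drawn: `c1ccc([C:5]#[N+:9][CH2-:4])cc1.CCOC[C:8]#[CH:2]>>CCOC[C:8]1=[CH:2][C:5](c2ccccc2)=[N:9][CH2:4]1`. As drawn, from left to right, this step is a 1,3-dipolar cycloaddition of a nitrile ylide to an alkyne.

What do you see in the ylide, `[CH2-:4][N+:9]#[C:5]c1ccccc1`? Its reacting chain runs C5, N9, C4. C5 carries a phenyl ring and is triple-bonded to N9, which bears a formal positive charge. N9 is singly bonded to C4, a methylene end with two hydrogens and a formal negative charge.

And the alkyne, `[CH:2]#[C:8]COCC`? C2 is its terminal carbon and carries one hydrogen. C8, at the other end of the triple bond, carries a methylene group attached to an oxygen, and that oxygen bears an ethyl group: an ethoxymethyl group, in one word.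

Now turn to the other side. The product, `CCOCC1=CC(c2ccccc2)=NC1`, is a ring of five atoms, four carbons and one nitrogen, and you will find no formal charge anywhere in it.

Which bonds are new? There are two. C5-C2 forms, joining the carbon with the phenyl ring to the terminal carbon of the alkyne. C4-C8 forms, joining the methylene end of the ylide to the carbon with the ethoxymethyl group.

And what is gone? Each triple bond on the left is a double bond on the right: C2-C8 in the alkyne part, and in the ylide part the bond from the phenyl-bearing carbon to the nitrogen.

A reaction energy is the difference between the separate, relaxed molecules of the two sides; electronic energies in the gas phase are used throughout; the two levels differ in how the energy is computed, not in the structures: the geometries are those of B3LYP-D3(BJ)/def2-SVP. At B3LYP/def2-SVP this step's reaction energy is -88.5 kcal/mol; at B3LYP-D3(BJ)/def2-SVP it is -95.5 kcal/mol: a shift of -7.0 kcal/mol. In this class, with 296 steps counted, shifts run from -9.4 kcal/mol to -5.8 kcal/mol in eight cases of ten, with a median of -7.3 kcal/mol; this step is among those counted and lies inside that span. For a further step of this class, its reaction energy at B3LYP/def2-SVP less 7.3 kcal/mol stands for the one at B3LYP-D3(BJ)/def2-SVP, allowing 2.1 kcal/mol (how far that span reaches from its median); such a margin covers the move from one level to the other and says nothing of the error left at the second. For this step the rule yields -88.5 kcal/mol less 7.3 kcal/mol, that is -95.8 kcal/mol; at B3LYP-D3(BJ)/def2-SVP the calculation gives -95.5 kcal/mol, 0.3 kcal/mol away, inside the margin.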